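Question: for the rearrangement `c1coc([C@H:3]([CH2:2][CH:9]=[CH2:1])[CH:5]=[CH2:7])c1>>c1coc(/[CH:3]=[CH:5]\[CH2:7][CH2:1][CH:9]=[CH2:2])c1`, say which bonds change, in what sequence, where the transition state lies on the path and what the barrier is.

Start with what the drawing of `c1coc([C@H:3]([CH2:2][CH:9]=[CH2:1])[CH:5]=[CH2:7])c1` shows. C3 is a stereocentre that carries four different things: a hydrogen, a furan ring attached through the ring carbon next to oxygen, a vinyl group made of C5 and C7, and an allyl group that starts at the methylene C2 and runs on through C9 to the terminal methylene C1. Two terminal alkene carbons, C1 and C7, sit at the ends of a chain of six carbons. In `c1coc(/[CH:3]=[CH:5]\[CH2:7][CH2:1][CH:9]=[CH2:2])c1` these two ends are joined. C1-C7 forms. C2-C3 breaks. C3-C5 rises to a double bond, and this bond is now next to the furan ring. C9-C2 rises to a double bond as well. C1-C9 drops to a single bond, and C5-C7 drops to a single bond. At the transition state the reacting atoms form a ring of six atoms in the boat shape.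

What would one expect from the structures alone? The forecaster reasoned that a cyclic shift of six atoms would pass over a single transition state without a stop on the way. The forecaster argued that the furan ring on C3 could spread out the radical character that would develop there as C2-C3 stretches, so that breaking would run ahead of making. It reasoned that the transition state should nevertheless lie about midway along the path. For the height, the forecaster thought that the boat arrangement would cost energy relative to a chair, while the furan ring was expected to take some of that cost back.

Now follow the path from the reactant end. Two conventions are needed: bond orders are Wiberg bond orders in the IAO basis, and what follows is electronic energy at B3LYP-D3(BJ)/def2-SVP in the gas phase wherever nothing else is named, with each barrier counted from the minimum at the reactant end of the path.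

On the climb, look at the two sigma bonds side by side: at 25% of the stretch of the path in which the bonds change the electronic energy at B3LYP-D3(BJ)/def2-SVP in the gas phase is 27.9 kcal/mol above the minimum at the reactant end of the path, with C1-C7 at 2.61 Å (bond order 0.09), C2-C3 at 2.01 Å (0.65).

The next thing to locate is the top, and the transition state comes at 48% of the stretch of the path in which the bonds change. On its place among the bond changes, the blind forecast that the transition state would be central holds: judged by how far the bond changes have come, the transition state is central. For the height of that top the calculation gives a barrier of 33.5 kcal/mol in electronic energy above the minimum at the reactant end of the path at B3LYP-D3(BJ)/def2-SVP in the gas phase. A single-point energy on the same geometry yields a barrier of 43.3 kcal/mol in electronic energy above the minimum at the reactant end of the path at ωB97M-V/def2-TZVP//B3LYP-D3(BJ)/def2-SVP in the gas phase. Set against the first of these two values, the blind forecast of 38.0 kcal/mol for the barrier in electronic energy above the minimum at the reactant end of the path at B3LYP-D3(BJ)/def2-SVP in the gas phase lies 4.5 kcal/mol over the calculated value.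

Beyond the top, look at the same pair of bonds again: at 76% of the stretch of the path in which the bonds change the electronic energy at B3LYP-D3(BJ)/def2-SVP in the gas phase is 24.4 kcal/mol above the minimum at the reactant end of the path, with C1-C7 at 2.03 Å (bond order 0.68), C2-C3 at 2.59 Å (0.09).

Two questions remain. How do the two sigma bonds share the path? C2-C3 is half changed at 38% of the stretch of the path in which the bonds change, and C1-C7 is half changed at 62% of that stretch. As for the sequence, the blind forecast that C2-C3 would change before C1-C7 along the path holds: along the path C2-C3 changes before C1-C7. Is there any stop between the reactant end and the product end? The forecast that the path would run in one stage holds: the path has a single stage.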